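`O=[C:3]1[CH2:9][CH:7]=[CH:5][C@H:6](C2CCCC2)[O:2]1>>O=[C:3]=[O:2].C1CCC(/[CH:6]=[CH:5]\[CH:7]=[CH2:9])C1`

`O=[N+]([O-])c1cccc([C@H:6]2[CH:5]=[CH:7][CH2:9][C:3](=O)[O:2]2)c1>>O=[C:3]=[O:2].O=[N+]([O-])c1cccc(/[CH:6]=[CH:5]\[CH:7]=[CH2:9])c1`

The two reactions drawn here belong to one class: read from left to right, each is a retro-hetero-Diels-Alder loss of carbon dioxide from a 3,6-dihydro-2-pyranone to a diene.

One change between the two structures: the group on C6 is a cyclopentyl ring in the cyclopentyl member and a 3-nitrophenyl ring in the 3-nitrophenyl member, with the nitro group meta to the ring carbon attached to C6. The rest of the drawing is one skeleton for both.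

That skeleton is a six-membered lactone, read round the ring as O2, C3, C9, C7, C5, C6. C3 is the carbonyl carbon, bonded to the ring oxygen O2 and to the methylene carbon C9. C7-C5 is the ring's carbon-carbon double bond. C6 is a stereocentre, bonded to O2, C5, one hydrogen and the varied group.

Two ring bonds break in both reactions: C9-C3 and C6-O2. No bond forms between atoms that are unbonded in the reactant. Among the ring bonds that stay, C9-C7 rises to a double bond, C5-C6 rises to a double bond, O2-C3 rises to a double bond, and C7-C5 drops to a single bond.

The varied group sits directly on C6, an atom of the breaking C6-O2 bond. The bond from C6 to the group is drawn unchanged.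

Products: C3 and O2 leave with the carbonyl oxygen as carbon dioxide. C9, C7, C5 and C6 remain as an open four-carbon chain, the diene, with C5-C6 drawn cis and the varied group on its end atom C6.

Gaps of 1.0 kcal/mol or less are left uncalled; the two barriers have the same kind of zero: the reactant at its lowest located minimum; all barriers here are electronic energies in the gas phase; the geometries come from B3LYP-D3(BJ)/def2-SVP for both levels.

At B3LYP/def2-SVP one finds a barrier of 43.3 kcal/mol for the cyclopentyl member and of 39.8 kcal/mol for the 3-nitrophenyl member; the gap is 3.5 kcal/mol, and the lower barrier is the 3-nitrophenyl member's.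

The cyclopentyl member comes to a barrier of 43.4 kcal/mol at B3LYP-D3(BJ)/def2-SVP, the 3-nitrophenyl member to one of 38.5 kcal/mol; between the two lies a gap of 4.9 kcal/mol, the 3-nitrophenyl member being the lower.

The change from B3LYP/def2-SVP to B3LYP-D3(BJ)/def2-SVP moves the cyclopentyl member's barrier by +0.1 kcal/mol and the 3-nitrophenyl member's by -1.3 kcal/mol; taken as the 3-nitrophenyl member's barrier less the cyclopentyl member's, the gap is -3.5 kcal/mol at B3LYP/def2-SVP and -4.9 kcal/mol at B3LYP-D3(BJ)/def2-SVP, a move of 1.4 kcal/mol.

Among 387 counted pairs that 306 reactions of the class form, by size, the median move is 0.9 kcal/mol for a barrier and 0.4 kcal/mol for a gap, and eight gaps of ten move by 1.0 kcal/mol or less; among the 253 pairs with a called gap at B3LYP/def2-SVP the order is the same at B3LYP-D3(BJ)/def2-SVP for 236, the other way round for none and too close to call for 17; this pair is one of those counted.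

Where a further pair of the class comes in, the gap at B3LYP-D3(BJ)/def2-SVP is usually found within 1.0 kcal/mol of the gap at B3LYP/def2-SVP; a single barrier is another matter: its median move, 0.9 kcal/mol, is at least twice the gap's, 0.4 kcal/mol; what is counted is what the change of level does to a pair's gap, not the error of either level.

This pair's own move of the gap, 1.4 kcal/mol, lies beyond the 1.0 kcal/mol that covers eight cases of ten; the 3-nitrophenyl member has the lower barrier at B3LYP/def2-SVP and at B3LYP-D3(BJ)/def2-SVP alike: the order holds.

How often such an estimate holds was counted on some computed cases of the class; for further cases it may hold less often.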